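Notes to self on the cyano shift in `C=[C:1]=[C:2]([C:4]#N)[OH:5]`. Start with what sits where. C2 is one end of an allene and carries two groups: the hydroxyl oxygen O5 and the cyano carbon C4. C1 is the middle carbon of the allene, doubly bonded to C2 on one side and to an unlabelled methylene end on the other. In the product `[H]/[O+:5]=[C-:2]\[C:1](=C)[C:4]#N` the cyano group stands on C1, the methylene end is still doubly bonded to C1, and C2 keeps only O5 and C1 as neighbours. As drawn, C2 has a formal negative charge and O5 a formal positive one.

The bookkeeping is short. C4-C1 forms. C2-C4 breaks. C2-C1 drops to a single bond, and C2-O5 rises to a double bond. C1, C2 and C4 are the reacting atoms, so the transition state has a ring of three atoms with the cyano carbon bridging.

What one would expect from the structures alone comes next. The forecaster reasoned that the product is a carbene sitting high above the allene, so the step should cost a lot of energy. The forecaster concluded that the transition state should then look like the product, meaning late. The forecaster pictured C4 sliding from C2 toward C1 in a single motion, so that loss of the old bond and gain of the new one should be coupled and neither should clearly go first. The barrier was guessed by adding an expected return barrier from the carbene to the expected energy cost of the step. The forecaster thought the cyano group a poorer migrant than hydrogen, so that the return barrier should itself count for something. The climb was expected to be smooth, through one transition state and with no plateau.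

Now the path itself. Conventions for these notes: what follows is electronic energy at B3LYP-D3(BJ)/def2-SVP in the gas phase wherever nothing else is named, with each barrier counted from the minimum at the reactant end of the path. Also, the bond orders are of Wiberg's kind, in the IAO basis.

The thing to watch is the pair of distances from C4 to its two ring partners. At the midpoint of the bond changes the triangle looks like this: 50% into the stretch of the path in which the bonds change, the electronic energy at B3LYP-D3(BJ)/def2-SVP in the gas phase stands at 60.8 kcal/mol above the minimum at the reactant end of the path; C4-C1 is 1.60 Å long (bond order 0.66), C2-C4 is 1.59 Å long (0.74).

Where is the top? The transition state lies at 58% of the stretch of the path in which the bonds change. On the position of the saddle point, the blind forecast that the transition state would be late does not hold: judged by how far the bond changes have come, the transition state is central.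

How high is the top? The path's own maximum corresponds to a barrier in electronic energy above the minimum at the reactant end of the path at B3LYP-D3(BJ)/def2-SVP in the gas phase that comes to 61.6 kcal/mol. A single point on the same geometry yields a barrier in electronic energy above the minimum at the reactant end of the path at ωB97M-V/def2-TZVP//B3LYP-D3(BJ)/def2-SVP in the gas phase that comes to 64.7 kcal/mol. Regarding the height, the blind forecast of 58.0 kcal/mol for the barrier in electronic energy above the minimum at the reactant end of the path at B3LYP-D3(BJ)/def2-SVP in the gas phase was 3.6 kcal/mol too low.

Past the top, look at the same two distances again, and at the energy: 75% into the stretch of the path in which the bonds change, the electronic energy at B3LYP-D3(BJ)/def2-SVP in the gas phase stands at 57.6 kcal/mol above the minimum at the reactant end of the path; C4-C1 is 1.49 Å long (bond order 0.91), C2-C4 is 1.82 Å long (0.35).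

Two questions remain, the sequence of the two bonds and the number of stages. For the bridging carbon at the saddle point, at the transition state, C4-C1 is further along than C2-C4. Along the whole stretch, C4-C1 is half changed at 41% of the stretch of the path in which the bonds change, and C2-C4 is half changed at 62% of that stretch. As to the sequence, the blind forecast that the two bonds would change together along the path has the numbers leaning against it: they put C4-C1 ahead of C2-C4, though not by enough on every measure for a firm call. The forecast that the path would run in one stage holds: along the path the bonds change in one stage.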